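Question: for the step `C=[C:8]([N:6]=[C:1](N)N)[O:7]N>>C=[C:8]=[N:6][C:1](N)(N)[O:7]N`, what does a reader of the bare structures forecast for the barrier, for the two carbon-oxygen distances at the saddle point and for the position of that saddle point, and what does the calculation give on each item?

On seeing the structures, the forecaster thought of an intramolecular shift of the aminooxy oxygen from one carbon to the other across the nitrogen that joins them. The drawing supports the bookkeeping. In the reactant `C=[C:8]([N:6]=[C:1](N)N)[O:7]N` the oxygen O7 sits on C8, the carbon that also carries the terminal methylene group, and N6 links C8 to C1, the carbon with the two amino groups. In the product `C=[C:8]=[N:6][C:1](N)(N)[O:7]N` the oxygen stands on C1 instead. The bond C8-O7 breaks and the bond C1-O7 forms. C1-N6 drops to a single bond, and C8-N6 rises to a double bond, so that C8 ends up doubly bonded on both sides. The four reacting atoms C8, O7, C1 and N6 close a ring of four at the transition state.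

From there the forecaster reasoned toward the energetics. It thought that the reactant profits from the conjugation of the two amino groups with the carbon-nitrogen double bond, and that the product gives this conjugation up for a cumulated system and a saturated carbon with four heteroatoms. The step was therefore expected to cost energy overall. The forecaster inferred that the saddle point should lie near the product side. The new bond to C1 was accordingly expected to be the more contracted of the two, and the old bond to C8 was expected to be the more stretched. On the height of the barrier, the forecaster argued that an oxygen bridging two carbons in a ring of four would bind both with poor overlap, and that the climb should therefore be costly. It thought that donation from the aminooxy nitrogen and the methylene end of the nascent cumulene would ease the migration only slightly.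

Now the calculation, beginning with the geometry of the saddle point. The oxygen starts with C8-O7 measuring 1.41 Å at the reactant end of the path and ends with C1-O7 measuring 1.43 Å at the product end of the path. For the forming bond the calculation gives C1-O7 measuring 1.98 Å at the transition state. On this distance, the forecast of 1.85 Å for C1-O7 came out 0.13 Å too short, which counts as a hit. For the breaking bond the calculation gives C8-O7 measuring 2.00 Å. On this distance, the forecast of 1.95 Å for C8-O7 came out 0.05 Å too short, which counts as a hit.

The next item is how far each bond has come, and a convention is needed for that: by bond order is meant the Wiberg bond order in the IAO basis, by charge the IAO charge, at B3LYP-D3(BJ)/def2-SVP. The calculation gives a C1-O7 bond order of 0.35 at the transition state and a C8-O7 bond order of 0.32. The two bonds to nitrogen show a C1-N6 bond order of 1.08 and a C8-N6 bond order of 1.72. Expressed as progress, C1-O7 stands at 38% of its change in bond order, while C8-O7 stands at 66% of its change in bond order. As for the sequence, along the path C8-O7 changes before C1-O7, and the path has a single stage. The migrating oxygen carries a charge of -0.32 e on O7 at the reactant end of the path and a charge of -0.46 e on O7 at the transition state. The receiving carbon carries a charge of 0.38 e on C1 at the reactant end of the path and a charge of 0.46 e on C1 at the transition state. For the pair of carbon-oxygen bonds as a whole, on average the two forming and breaking bonds stand at 52% of their change in bond order. On the position of the saddle point, the blind forecast that the transition state would be late does not hold: the saddle point is central.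

The energies remain, and they too need a convention: the level is ωB97M-V/def2-TZVP//B3LYP-D3(BJ)/def2-SVP in the gas phase and the energies are given in electronic energy, unless something else is named; a barrier is counted from the minimum at the reactant end of the path. For the balance between the two minima the calculation gives a reaction energy in electronic energy between the minima at the two ends of the path at ωB97M-V/def2-TZVP//B3LYP-D3(BJ)/def2-SVP in the gas phase that comes to 14.7 kcal/mol. For the climb to the ring of four, the functional used for the geometry gives a 48.8 kcal/mol barrier in electronic energy above the minimum at the reactant end of the path at B3LYP-D3(BJ)/def2-SVP in the gas phase. A second functional on the same geometries gives a 53.1 kcal/mol barrier in electronic energy above the minimum at the reactant end of the path at M06-2X/def2-TZVP//B3LYP-D3(BJ)/def2-SVP in the gas phase. The third functional gives a 49.4 kcal/mol barrier in electronic energy above the minimum at the reactant end of the path at ωB97M-V/def2-TZVP//B3LYP-D3(BJ)/def2-SVP in the gas phase. On the height of the barrier, the blind forecast of 42.0 kcal/mol for the barrier in electronic energy above the minimum at the reactant end of the path at ωB97M-V/def2-TZVP//B3LYP-D3(BJ)/def2-SVP in the gas phase came out 7.4 kcal/mol too low.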